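Here is today's step on the board, and I want you to read it from left to right: `O=[c:7]1[o:1][n:3][c:8](-[c:2]2ccc(-c3ccoc3)o2)[o:5]1>>O=[C:7]=[O:1].c1cc(-c2cc[c:2]([N:3]=[C:8]=[O:5])o2)co1`. As drawn, from left to right, this step is a loss of carbon dioxide from a dioxazolone to an isocyanate (the Lossen type).

Imagine a forecaster who has these structures and nothing more. The forecaster thought that the ring would extrude carbon dioxide while C2 migrated from C8 onto N3 in one coupled event.

Check the drawing for yourself. The five-membered ring runs from O1 to N3, on to C8 and O5, then to C7 and back to O1. C7 carries the exocyclic oxygen of a carbonyl group. C8 carries a furan ring through C2, and that furan ring bears a second furan ring. Which bonds have to change? Three bonds break: C2-C8, N3-O1 and C7-O5. One bond forms: C2-N3. C7 leaves with O1 and the exocyclic oxygen as carbon dioxide. N3, C8 and O5 stay behind as the isocyanate group, now attached to the furan ring through C2-N3. Both furan rings come through as drawn.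

What does the forecaster make of that? The forecaster reasoned that the two ring bonds would have to weaken while C2 was still bonded to C8. The forecaster judged that this weakening would set the height of the barrier. The forecaster expected C7-O5 to be strongly stretched at the transition state, and it expected the new C2-N3 bond to be only partly formed. The forecaster argued that the furan oxygen could push electron density into C2 while C2 bridged C8 and N3. That push should ease the barrier. The release of a small gas molecule should trim the free-energy cost a little. The forecaster concluded that the transition state would sit centrally between reactant and products. The forecaster guessed a figure for the barrier and for each of those two distances.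

Now to the calculation. Where do the atoms sit? The transition state in the calculation has a single imaginary frequency of 457i cm-1. Take the bond that forms. The product end has C2-N3 at 1.36 Å at the product end of the path. The optimised structure at the transition state has C2-N3 at 2.08 Å at the transition state. The forecast of 2.00 Å for C2-N3 turned out 0.08 Å too short, which counts as a hit.

Now take the bond between C7 and O5. The reactant end has C7-O5 at 1.38 Å at the reactant end of the path, and the transition state has C7-O5 at 1.95 Å at the transition state. The forecast of 1.85 Å for C7-O5 turned out 0.10 Å too short, which counts as a hit.

What about N3-O1 and C2-C8? The reactant end has N3-O1 at 1.41 Å at the reactant end of the path and C2-C8 at 1.44 Å. The transition state has N3-O1 at 1.96 Å at the transition state and C2-C8 at 1.49 Å.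

A word on the next quantities: the charges are IAO charges and the bond orders are of Wiberg's kind, in the IAO basis, at B3LYP-D3(BJ)/def2-SVP. How far has each bond come, then? The transition state has N3-O1 with a bond order of 0.34 at the transition state and C7-O5 with a bond order of 0.31. Beside them stand C2-N3 with a bond order of 0.22 and C2-C8 with a bond order of 0.90. The carbon dioxide unit and the isocyanate unit show O1-C7 with a bond order of 1.61 and C8-O5 with a bond order of 1.42. Put as progress, N3-O1 stands at 65% of its change in bond order, and C7-O5 stands at 69% of its change in bond order. For the other pair, C2-N3 stands at 19% of its change in bond order, and C2-C8 stands at 18% of its change in bond order. The four forming and breaking bonds have made 43% of their change in bond order on average. The blind forecast that the transition state would be central holds: the transition state is central.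

What sequence do the bonds take? Along the path the bonds change in one stage. Along the path C7-O5 and N3-O1 change together, and along the path N3-O1 changes before C2-N3. And what moves in the imaginary mode? N3-O1 makes up 43% of the stretching of the four forming and breaking bonds in the imaginary mode, and C7-O5 makes up 35% of the stretching of the four forming and breaking bonds in the imaginary mode. C2-N3 makes up 22% of the stretching of the four forming and breaking bonds in the imaginary mode, and C2-C8 makes up 0% of the stretching of the four forming and breaking bonds in the imaginary mode.

Where does the charge go? Look at the two ring oxygens. The reactant end has O1 with a charge of -0.21 e at the reactant end of the path and O5 with a charge of -0.29 e. The transition state has O1 with a charge of -0.33 e at the transition state and O5 with a charge of -0.44 e.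

That leaves the energies, and you need their convention: unless something else is named, barriers are counted from the minimum at the reactant end of the path and given in free energy (low modes after Grimme, 1 M), in the gas phase, at ωB97M-V/def2-TZVP//B3LYP-D3(BJ)/def2-SVP. Over the whole step the calculation arrives at a reaction energy of -47.9 kcal/mol between the minima at the two ends of the path, in free energy (low modes after Grimme, 1 M) at ωB97M-V/def2-TZVP//B3LYP-D3(BJ)/def2-SVP in the gas phase. What does a continuum medium do to the climb? The barrier, counted from the reactant at its lowest located minimum, falls by 1.7 kcal/mol on the way from the gas phase into the SMD (solvation model based on density) continuum model of acetonitrile, at B3LYP-D3(BJ)/def2-SVP, in electronic energy. The barrier, counted from the reactant at its lowest located minimum, moves by 0.9 kcal/mol on the way from the gas phase into the SMD (solvation model based on density) continuum model of toluene, at B3LYP-D3(BJ)/def2-SVP, in electronic energy: the two values count as about the same. And how high is the climb, level by level? The barrier in free energy (low modes after Grimme, 1 M) above the minimum at the reactant end of the path in the gas phase, always with the saddle point and the minima on both sides as optimised at B3LYP-D3(BJ)/def2-SVP, comes to 35.2 kcal/mol at B3LYP-D3(BJ)/def2-SVP, 42.1 kcal/mol at PBE0-D3(BJ)/def2-SVP, 39.5 kcal/mol at PBE0-D3(BJ)/def2-TZVP, 37.3 kcal/mol at ωB97X-D/6-311+G(d,p) and 39.2 kcal/mol at ωB97M-V/def2-TZVP. The blind forecast of 30.0 kcal/mol for the barrier in free energy (low modes after Grimme, 1 M) above the minimum at the reactant end of the path at ωB97M-V/def2-TZVP//B3LYP-D3(BJ)/def2-SVP in the gas phase turned out 9.2 kcal/mol too low.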